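`[CoH:1]<-1(<-[C-:6]#[O+])(<-[C-]#[O+])(<-[CH2:2]=[CH:3]1[C@@H]1OC(/C=C/c2ccc(cc2)Br)=N[C@H]1CO)<-[P:4](c1ccccc1)(c1ccccc1)c1ccccc1`

On both sides of this step we keep the same oxazoline ring, with its hydroxymethyl group and its bromostyryl arm, hanging from C3, and we keep the phosphorus P4 and the carbonyl carbon C6 on cobalt. Let us put the step on the board.

`[CoH:1]<-1(<-[C-:6]#[O+])(<-[C-]#[O+])(<-[CH2:2]=[CH:3]1[C@@H]1OC(/C=C/c2ccc(cc2)Br)=N[C@H]1CO)<-[P:4](c1ccccc1)(c1ccccc1)c1ccccc1>>[Co:1](<-[C-]#[O+])([C@H:3]([C@@H]1OC(=N[C@H]1CO)/C=C/c1ccc(cc1)Br)[CH3:2])(<-[P:4](c1ccccc1)(c1ccccc1)c1ccccc1)<-[C-:6]#[O+]`

An arrow marks a ligand atom that lends electrons to the metal, and neighbouring carbons with arrows are held side-on as one unit. In the starting complex Co1 carries triphenylphosphine and two carbon monoxide ligands. At the start Co1 holds H1 directly and holds C2 and C3 together. After the step C3 is a carbon bonded to Co1, and C2 has become a methyl group.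

What happens here is a hydride shift from cobalt to the end carbon of a bound alkene. C2-H1 forms, and Co1-H1 and Co1-C2 pass into an agostic contact. The drawing leaves it out, but at the end H1 and C2 are still held by Co1, an agostic contact.

The origin of both geometries and energies is OrbMol v2, a neural network potential; OrbMol v2 approximates ωB97M-V/def2-TZVPD, and a small network taught at this level on similar steps corrected energies and geometries alike.

The drawing leaves us some questions. Is the alkene lined up with the bond from Co1 to H1? The alkene starts turned across the bond from Co1 to H1 and has not fully lined up at the transition state. Where does P4 stand on Co1? On Co1, P4 starts opposite H1, and at the end it still stands opposite H1. Which spin state do we carry along? The complex was treated as a singlet throughout. Which other ligand arrangements and which other sites of the molecule are on our board? Forms with the ligands rearranged were not computed, and no other reactive group of the molecule was tested.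

Now we follow the shape through the three points, and the travelling hydrogen goes first. C2-H1 is 1.65 Å at the transition state and 1.20 Å after the step. Co1-H1 goes from 1.46 Å before the step to 1.49 Å in the transition structure and to 1.67 Å after the step. Before the step Co1-C2 is 2.07 Å, at the transition state 2.10 Å, after the step 2.15 Å. Next we turn to the carbon frame that takes the hydrogen. At the saddle point C3-C2 comes to 1.40 Å; it is 1.39 Å before the step and 1.48 Å after the step. At the transition state Co1-C3 is 2.08 Å, after the step 1.97 Å. Then we check the ligands that stay on cobalt. At the saddle point Co1-P4 measures 2.18 Å; it is 2.23 Å before the step and 2.14 Å after the step. At the transition state Co1-C6 comes to 1.80 Å; it is 1.77 Å before the step and 1.82 Å after the step.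

Last come the energies.

Values are gas-phase electronic energy, counted from the starting minimum.

We write an activation barrier of 6.5 kcal/mol on the board.

A single initial conformer stands behind the barrier.

The second minimum sits 1.2 kcal/mol above the first, and that leaves a barrier that comes to 5.3 kcal/mol for the way back. The electronic energies include no zero-point energy, and a hydrogen moves in this step. The calculation did not choose which carbon ends on cobalt; the drawing set it.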